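How high is the barrier for this step? I turn to the drawing.

`[Pd:4](<-[P:2](C(C)C)(C(C)C)C(C)C)([C@H:5]([CH2:3]c1nccc(c1)-c1nc([nH]n1)-c1ccncc1)C(=O)OC)[Br:1]>>[PdH:4]<-1(<-[CH:3](c2nccc(-c3n[nH]c(n3)-c3ccncc3)c2)=[CH:5]1C(=O)OC)(<-[P:2](C(C)C)(C(C)C)C(C)C)[Br:1]`

As drawn, the step is a beta-hydride elimination at palladium. I look at the metal first: Pd4 holds C5, and C5 carries a methyl ester, one hydrogen and C3. OrbMol v2 (a neural network potential) provided both energies and geometries. Next I read the chain. C3 holds H3 and one further hydrogen, and it joins a pyridine ring at the carbon beside that ring's nitrogen. Further along, this pyridine carries a triazole with one hydrogen on a ring nitrogen, and the triazole ends in another pyridine. All of that stays away from the metal in the drawing.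

What sits on the metal? The ligands on Pd4 at the start include triisopropylphosphine and bromide. Which atoms move? By the drawing, Pd4-H3 forms, and C3-H3 breaks; C3 joins Pd4 as part of the bound alkene. In the drawing C5-C3 starts as a single bond and ends as a double bond.

Some things stay open for me. Does the metal touch H3 before the step begins? Though it is not drawn, at the start H3 and C3 are already held by Pd4, an agostic contact. Which positions face each other across Pd4? On Pd4, C5 lies opposite P2 at the start and the former H3 opposite Br1 at the end; rearranged forms were not examined. How does the alkene end up arranged? The bound alkene ends with its two groups on one side of the double bond.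

Now I walk the path, with H3 in front. C3-H3 goes from 1.22 Å at the outset to 1.64 Å at the top, and Pd4-H3 is 1.56 Å at the top and 1.52 Å at the finish. What does the metal do with the carbons? Pd4-C3 passes from 2.26 Å at the outset to 2.22 Å at the top. Pd4-C5 reads 2.15 Å at the top, against 2.05 Å at the outset and 2.24 Å at the finish. And the carbon pair itself? C5-C3 passes from 1.48 Å at the outset to 1.41 Å at the top and to 1.37 Å at the finish. What about the other ligands? Pd4-Br1 passes from 2.45 Å through 2.50 Å at the top to 2.55 Å, and at the top Pd4-P2 measures 2.29 Å; it is 2.34 Å at the outset and 2.25 Å at the finish. How does H3 sit against P2? At the top the angle P2-Pd4-H3 is 89°, at the finish 79°.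

That gives me the shape at all the points, and I turn to the energies. OrbMol v2 approximates ωB97M-V/def2-TZVPD, and a small network trained at that level on like steps corrected its electronic energies. Zero-point energy is not part of the electronic energies, and a hydrogen moves in this step. Gas-phase electronic energy is meant, measured from the starting form. From the start, the step asks for a climb of 2.1 kcal/mol to the saddle point. A single starting conformer underlies the barrier. The end lies at 0.1 kcal/mol against the start, which counts as level. One barrier of the step, forward or back, lies near the method's error.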